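Start with the ring as drawn, `C[C:5]1=[C:3](Cl)[CH2:2][O:8][C:7](=O)[CH2:4]1`, and walk round it with me. C5 carries a methyl group and C3 carries a chlorine, and a double bond joins these two atoms. Next to C3 sits the methylene C2, which is bonded to the ring oxygen O8. O8 is bonded to the carbonyl carbon C7, and C7 is joined through the second methylene, C4, back to C5. You are looking at a six-membered ring with an ester group built into it.

Here is the step as drawn: `C[C:5]1=[C:3](Cl)[CH2:2][O:8][C:7](=O)[CH2:4]1>>C[C:5]([C:3](Cl)=[CH2:2])=[CH2:4].O=[C:7]=[O:8]`. As drawn, from left to right, this step is a retro-hetero-Diels-Alder loss of carbon dioxide from a 3,6-dihydro-2-pyranone to a diene.

Which bonds have to change? C4-C7 breaks and C2-O8 breaks. C4-C5 rises to a double bond, C3-C2 rises to a double bond, and O8-C7 rises to a double bond, while C5-C3 drops to a single bond. Now read the right-hand side. C4, C5, C3 and C2 make up the chain of the diene `[CH2:4]=[C:5](C)[C:3](=[CH2:2])Cl`, with the methyl group still on C5 and the chlorine still on C3. C7 keeps its carbonyl oxygen, takes O8 along, and leaves as carbon dioxide, `O=C=O`.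

What would you expect from the structures alone? Here is what a forecaster expected. The forecaster reasoned that the electrons would move round a closed loop, so the step should run in a single stage. It reasoned that a stretching C2-O8 would leave O8 with lone-pair character to pass into the forming carbon dioxide. The forecaster thought that C2 would gain allylic character with help from the chlorine on C3, but it was probably mistaken about that help: the chlorine sits on the middle carbon of the allyl unit, where it cannot share a charge at C2 by resonance. Help at C7 was thought to be weaker, and C2-O8 should therefore run ahead of C4-C7. The forecaster pictured the two fragments being pulled apart, and it expected the cyclic array to be reached only with both bonds stretched. The transition state should then be late, with the diene and carbon dioxide close to formed. The forecaster reasoned that two sigma bonds had to break, so the barrier should have to pay for both.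

Now put the drawings aside and follow the calculated path from the reactant end. You need two conventions for that. Energies are given in electronic energy at B3LYP-D3(BJ)/def2-SVP in the gas phase, unless something else is named, and a barrier is counted from the minimum at the reactant end of the path. Bond orders are Wiberg bond orders in the IAO basis and charges are IAO charges.

Keep your eye on the two bonds that must break, and read their lengths and bond orders at each stop. Here is the first stop on the climb. 25% into the stretch of the path in which the bonds change, the electronic energy at B3LYP-D3(BJ)/def2-SVP in the gas phase stands at 30.5 kcal/mol above the minimum at the reactant end of the path; C4-C7 is 1.57 Å long (bond order 0.89), C2-O8 is 1.88 Å long (0.67).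

Where is the summit? The transition state comes at 52% of the stretch of the path in which the bonds change. Look at the same two bonds once more, at the stop that sits there: 52% into the stretch of the path in which the bonds change, the electronic energy at B3LYP-D3(BJ)/def2-SVP in the gas phase stands at 41.3 kcal/mol above the minimum at the reactant end of the path; C4-C7 is 1.76 Å long (bond order 0.62), C2-O8 is 2.17 Å long (0.29). At 52% of that stretch the path is not yet at its end: the energy there lies 40.4 kcal/mol above the minimum at the product end of the path. The calculation gives a reaction energy of 0.9 kcal/mol in electronic energy between the minima at the two ends of the path at B3LYP-D3(BJ)/def2-SVP in the gas phase.

How high is that summit? The calculation finds a barrier in electronic energy above the minimum at the reactant end of the path at B3LYP-D3(BJ)/def2-SVP in the gas phase that comes to 41.3 kcal/mol. Beside that figure stands a barrier in electronic energy above the minimum at the reactant end of the path at ωB97M-V/def2-TZVP//B3LYP-D3(BJ)/def2-SVP in the gas phase that comes to 46.1 kcal/mol. On the height: the blind forecast of 37.0 kcal/mol for the barrier in electronic energy above the minimum at the reactant end of the path at B3LYP-D3(BJ)/def2-SVP in the gas phase lies 4.3 kcal/mol under the calculated value. As for the place of the saddle point, the blind forecast that the transition state would be late does not hold: judged by how far the bond changes have come, the transition state is central.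

Do the two breaking bonds change together, or one after the other? Take each bond in turn. C2-O8 is half changed at 41% of the stretch of the path in which the bonds change. Then comes the carbon-carbon bond: C4-C7 is half changed at 61% of that stretch. C2-O8 is further along than C4-C7 at the transition state. The blind forecast that C2-O8 would change before C4-C7 along the path holds: along the path C4-C7 lags behind C2-O8.

One more question concerns the shape of the whole path: how many stages does it have? The forecast that the path would run in one stage holds: the path has a single stage.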